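The bonds to be made in `CC[C:3]([CH:2]=[CH2:7])=[CH2:1].CC(=O)/[CH:4]=[CH:9]/Cl>>CC[C:3]1=[CH:2][CH2:7][C@@H:9](Cl)[C@H:4](C(C)=O)[CH2:1]1` are C7-C9 and C1-C4. C1 and C7 are the two methylene ends of `[CH2:7]=[CH:2][C:3](=[CH2:1])CC`, and C4 and C9 are the two carbons of the double bond in `CC(=O)/[CH:4]=[CH:9]/Cl`. Of the bonds already drawn, C7-C2 drops to a single bond and C3-C1 drops to a single bond. C9-C4 drops to a single bond as well, while C2-C3 rises to a double bond. The product carries a six-membered ring, with the ethyl group on C3, the acetyl group on C4 and the chlorine on C9. The step drawn here, read from left to right, is a Diels-Alder reaction.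

The saddle point and the minima on both sides were optimised at B3LYP-D3(BJ)/def2-SVP, and every other level named below is a single point on those structures. At this saddle point the reacting atoms form a ring of six atoms; its shape is exo, with the acetyl group as reference group, and s-cis.

How high is the barrier at the level of the optimisation? What do the other levels give for the same structures? How far does each of them stand from the first value?

What follows is electronic energy at B3LYP-D3(BJ)/def2-SVP in the gas phase, with each barrier counted from the separated molecules, wherever nothing else is named. For this saddle point the calculation finds a 10.0 kcal/mol barrier in electronic energy above the separated molecules at B3LYP-D3(BJ)/def2-SVP in the gas phase. A single point on those structures brings a 9.6 kcal/mol barrier in electronic energy above the separated molecules at B3LYP-D3(BJ)/6-31G(d)//B3LYP-D3(BJ)/def2-SVP in the gas phase. A further single point brings a 16.4 kcal/mol barrier in electronic energy above the separated molecules at ωB97X-D/6-311+G(d,p)//B3LYP-D3(BJ)/def2-SVP in the gas phase.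

Now the reaction energies. The optimised minima on both sides yield a reaction energy that comes to -48.3 kcal/mol in electronic energy between the separate, relaxed molecules of the two sides at B3LYP-D3(BJ)/def2-SVP in the gas phase. The first single point yields a reaction energy that comes to -48.2 kcal/mol in electronic energy between the separate, relaxed molecules of the two sides at B3LYP-D3(BJ)/6-31G(d)//B3LYP-D3(BJ)/def2-SVP in the gas phase. The second yields a reaction energy that comes to -50.8 kcal/mol in electronic energy between the separate, relaxed molecules of the two sides at ωB97X-D/6-311+G(d,p)//B3LYP-D3(BJ)/def2-SVP in the gas phase.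

Now the shifts of the barrier, in the same order of levels. Going from B3LYP-D3(BJ)/def2-SVP to B3LYP-D3(BJ)/6-31G(d)//B3LYP-D3(BJ)/def2-SVP, in electronic energy in the gas phase, moves the barrier, counted from the separated molecules, by 0.4 kcal/mol: the two values count as about the same. Going from B3LYP-D3(BJ)/def2-SVP to ωB97X-D/6-311+G(d,p)//B3LYP-D3(BJ)/def2-SVP, in electronic energy in the gas phase, raises the barrier, counted from the separated molecules, by 6.4 kcal/mol.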